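Let us look at what sits on the reacting atoms in `C/[N+:8]([O-:2])=[CH:6]/c1ccc(Cl)cc1.FC[C:9]#[CH:5]>>C[N:8]1[O:2][C:9](CF)=[CH:5][C@@H:6]1c1ccc(Cl)cc1`. C6 carries a hydrogen and a para-chlorophenyl group, and it is doubly bonded to N8. N8 bears a methyl group and a formal positive charge, and O2 on it has the formal negative charge. On the triple bond, C9 carries the fluoromethyl group and C5 a hydrogen. In the product C6-C5 and O2-C9 are new bonds, so a ring of five atoms closes through N8, O2, C9, C5 and C6, with a double bond between C5 and C9 and a single bond between C6 and N8.

The step drawn here, read from left to right, is a 1,3-dipolar cycloaddition of a nitrone to an alkyne.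

What might we say from the structures alone? The forecaster reasoned that the alkyne must bend at both carbons and that the nitrone must lose its planarity. It thought the fluoromethyl group would lower the alkyne orbital energies and help the interaction with the nitrone. The forecaster expected a barrier somewhat below that of a plain alkyne. It reasoned that trading the triple bond and the nitrone pi system for two sigma bonds and a ring double bond would be strongly exothermic.

Now we need a number, and with it a convention: unless something else is named, barriers are counted from the separated molecules and given in electronic energy, in the gas phase, at ωB97M-V/def2-TZVP//B3LYP-D3(BJ)/def2-SVP. The calculation finds a barrier that comes to 12.6 kcal/mol in electronic energy above the separated molecules at ωB97M-V/def2-TZVP//B3LYP-D3(BJ)/def2-SVP in the gas phase. The blind forecast of 17.0 kcal/mol for the barrier in electronic energy above the separated molecules at ωB97M-V/def2-TZVP//B3LYP-D3(BJ)/def2-SVP in the gas phase was 4.4 kcal/mol too high.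

Let us walk through the kinds of energy, one at a time. The first correction brings us to a barrier that comes to 13.4 kcal/mol in electronic energy with zero-point energy above the separated molecules at ωB97M-V/def2-TZVP//B3LYP-D3(BJ)/def2-SVP in the gas phase. For enthalpy we write down a barrier that comes to 13.0 kcal/mol in enthalpy above the separated molecules at ωB97M-V/def2-TZVP//B3LYP-D3(BJ)/def2-SVP in the gas phase.

The free energy of activation is the difference in free energy between the saddle point and the starting molecules, the quantity that enters the rate constant of the step. Here we have a barrier that comes to 26.0 kcal/mol in free energy (harmonic, 1 atm) above the separated molecules at ωB97M-V/def2-TZVP//B3LYP-D3(BJ)/def2-SVP in the gas phase. A different treatment of the low modes gives a barrier that comes to 26.7 kcal/mol in free energy (low modes after Grimme, 1 atm) above the separated molecules at ωB97M-V/def2-TZVP//B3LYP-D3(BJ)/def2-SVP in the gas phase. The standard state is our next choice, and it brings a barrier that comes to 24.1 kcal/mol in free energy (harmonic, 1 M) above the separated molecules at ωB97M-V/def2-TZVP//B3LYP-D3(BJ)/def2-SVP in the gas phase. With both choices made, we arrive at a barrier that comes to 24.8 kcal/mol in free energy (low modes after Grimme, 1 M) above the separated molecules at ωB97M-V/def2-TZVP//B3LYP-D3(BJ)/def2-SVP in the gas phase.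

Next we hold the structures and vary the method. Keeping the structures of the saddle point and of the minima on both sides as B3LYP-D3(BJ)/def2-SVP gave them, the barrier in electronic energy above the separated molecules in the gas phase is 8.6 kcal/mol at B3LYP-D3(BJ)/def2-SVP, 15.1 kcal/mol at B3LYP/6-31G(d), 7.6 kcal/mol at B3LYP-D3(BJ)/6-31G(d), 12.5 kcal/mol at M06-2X/6-311+G(d,p) and 12.6 kcal/mol at ωB97M-V/def2-TZVP. Let us take two of those entries separately. Set against B3LYP-D3(BJ)/def2-SVP, B3LYP/6-31G(d)//B3LYP-D3(BJ)/def2-SVP raises the barrier, counted from the separated molecules, by 6.5 kcal/mol; both barriers are in electronic energy in the gas phase. Set against B3LYP-D3(BJ)/def2-SVP, M06-2X/6-311+G(d,p)//B3LYP-D3(BJ)/def2-SVP raises the barrier, counted from the separated molecules, by 3.9 kcal/mol; both barriers are in electronic energy in the gas phase.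

Two media remain, each with two continuum models. The barrier, counted from the separated molecules, rises by 3.6 kcal/mol on the way from the gas phase into a conductor-like polarizable continuum model of acetonitrile, at B3LYP-D3(BJ)/def2-SVP, in electronic energy; the barrier, counted from the separated molecules, rises by 3.1 kcal/mol on the way from the gas phase into the SMD (solvation model based on density) continuum model of acetonitrile, at B3LYP-D3(BJ)/def2-SVP, in electronic energy. The barrier, counted from the separated molecules, rises by 2.0 kcal/mol on the way from the gas phase into a conductor-like polarizable continuum model of toluene, at B3LYP-D3(BJ)/def2-SVP, in electronic energy; the barrier, counted from the separated molecules, rises by 2.0 kcal/mol on the way from the gas phase into the SMD (solvation model based on density) continuum model of toluene, at B3LYP-D3(BJ)/def2-SVP, in electronic energy.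

Where does the step lead? The path delivers a -42.3 kcal/mol reaction energy in electronic energy between the minima at the two ends of the path at ωB97M-V/def2-TZVP//B3LYP-D3(BJ)/def2-SVP in the gas phase. The geometry's own method gives a -37.4 kcal/mol reaction energy in electronic energy between the minima at the two ends of the path at B3LYP-D3(BJ)/def2-SVP in the gas phase. The separated species show a -48.3 kcal/mol reaction energy in electronic energy between the separate, relaxed molecules of the two sides at ωB97M-V/def2-TZVP//B3LYP-D3(BJ)/def2-SVP in the gas phase. The blind forecast of -40.0 kcal/mol for the reaction energy in electronic energy between the separate, relaxed molecules of the two sides at ωB97M-V/def2-TZVP//B3LYP-D3(BJ)/def2-SVP in the gas phase was 8.3 kcal/mol too high.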